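The question is which bonds change in the step `CC(C)O[C:3]1=[CH:8][C:1](C)(C)[S:4][CH:6]=[CH:5]1>>CC(C)O/[C:3]([CH:8]=[C:1](C)C)=[CH:5]/[CH:6]=[S:4]` and what barrier the calculation gives for it. C1, the saturated ring carbon, carries two methyl groups and is bonded to S4 and C8, and the isopropoxy group sits through its oxygen on C3, the ring neighbour of C8. S4 has C6 as its other ring neighbour, and C5, C6 and C8 each bear one hydrogen. The six-membered ring has C3-C8 and C5-C6 as its drawn double bonds. As drawn, from left to right, this step is a six-electron ring opening of a 2H-thiopyran, in which the bond from sulfur to the saturated ring carbon breaks, to an open-chain thiocarbonyl compound with a cis middle double bond. S4-C1 breaks, and the ring opens there. C1-C8 rises to a double bond and C8-C3 drops to a single bond. C3-C5 rises to a double bond and C5-C6 drops to a single bond. S4-C6 rises to a double bond. The new chain runs from S4 through C6, C5, C3 and C8 to C1: S4 now bears C6 alone, as the thiocarbonyl sulfur, C3-C5 is the cis middle double bond, and C1 bears its two methyl groups and the double bond to C8. Electronic energies in the gas phase, barriers from the reactant at its lowest located minimum; both levels on geometries from B3LYP-D3(BJ)/def2-SVP. From B3LYP/def2-SVP to B3LYP-D3(BJ)/def2-SVP this step's barrier goes from 18.0 kcal/mol to 18.2 kcal/mol: by +0.2 kcal/mol. Computed alike, 290 steps of its class show a median move of +0.1 kcal/mol; between -0.1 kcal/mol and +0.5 kcal/mol fall eight of ten moves: this step lies inside that span. The class's median move is small, +0.1 kcal/mol, so it is the allowance that counts; for a next step of this class computed alike, add the class's median to its barrier at B3LYP/def2-SVP and allow 0.4 kcal/mol either way for the barrier at B3LYP-D3(BJ)/def2-SVP: eight of ten or more of the steps counted came within the allowance. Left as they are, this step's two barriers are 0.2 kcal/mol apart; the sum comes to 18.1 kcal/mol with the median, 0.1 kcal/mol away: within the allowance. This step is one of the 290 steps counted. This step's barrier is better taken from ωB97M-V/def2-TZVP, which on the same geometries gives 26.6 kcal/mol.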